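`O=[N+]([O-])c1cccc(C[C:1]#[CH:8])c1.C[S:7][OH:6]`

The bonds to make are C1-H6 and C8-S7, the bond to break is O6-H6, and I read all three off `O=[N+]([O-])c1cccc(C[C:1]#[CH:8])c1.C[S:7][OH:6]>>C[S@@:7](/[CH:8]=[CH:1]/Cc1cccc([N+](=O)[O-])c1)=[O:6]`. As drawn, from left to right, this step is a syn addition of a sulfenic acid to an alkyne over five centres, giving the vinyl sulfoxide. I trace the atoms one at a time. H6 is bonded to O6 on the left and to C1 on the right. S7 holds O6 on both sides and takes C8 as a new neighbour. C8 keeps its own hydrogen. C1 keeps the methylene that joins it to the ring with the nitro group. The triple bond C1-C8 on the left is drawn as a double bond on the right, and the single bond S7-O6 becomes a double bond. That settles the atoms, and I turn to the energies.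

I have one set of structures to work with. The saddle point and the minima on both sides were optimised at B3LYP-D3(BJ)/def2-SVP, and every other level here is a single point on those geometries. Three questions stand open. How high is the saddle point? How far does that number differ from one level to the next? What is the reaction energy at each level? Here the level is B3LYP-D3(BJ)/def2-SVP in the gas phase, energies are told in electronic energy and a barrier is measured from the separated molecules, save where something else is named.

I start with the shifts and keep the barriers for afterwards. I go through the names one functional after another, and I open with a name that shares the basis set of the geometry's own level. Going from B3LYP-D3(BJ)/def2-SVP to B3LYP/def2-SVP//B3LYP-D3(BJ)/def2-SVP, in electronic energy in the gas phase, raises the barrier, counted from the separated molecules, by 6.9 kcal/mol. I note the sign and the size, then take the next name on that basis set. Going from B3LYP-D3(BJ)/def2-SVP to PBE0-D3(BJ)/def2-SVP//B3LYP-D3(BJ)/def2-SVP, in electronic energy in the gas phase, lowers the barrier, counted from the separated molecules, by 2.7 kcal/mol. Two names remain, each with a basis set of its own. Going from B3LYP-D3(BJ)/def2-SVP to M06-2X/6-31G(d)//B3LYP-D3(BJ)/def2-SVP, in electronic energy in the gas phase, raises the barrier, counted from the separated molecules, by 6.0 kcal/mol. One shift is left to write down. Going from B3LYP-D3(BJ)/def2-SVP to ωB97X-D/def2-TZVP//B3LYP-D3(BJ)/def2-SVP, in electronic energy in the gas phase, raises the barrier, counted from the separated molecules, by 6.1 kcal/mol.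

Now the barriers themselves, in the same order. I anchor on the geometry's own level, where the saddle point carries a barrier of 7.8 kcal/mol in electronic energy above the separated molecules at B3LYP-D3(BJ)/def2-SVP in the gas phase. The next entry on my list is a barrier of 14.7 kcal/mol in electronic energy above the separated molecules at B3LYP/def2-SVP//B3LYP-D3(BJ)/def2-SVP in the gas phase. Then I write down a barrier of 5.1 kcal/mol in electronic energy above the separated molecules at PBE0-D3(BJ)/def2-SVP//B3LYP-D3(BJ)/def2-SVP in the gas phase. Next comes a barrier of 13.8 kcal/mol in electronic energy above the separated molecules at M06-2X/6-31G(d)//B3LYP-D3(BJ)/def2-SVP in the gas phase. My list of barriers closes with a barrier of 13.9 kcal/mol in electronic energy above the separated molecules at ωB97X-D/def2-TZVP//B3LYP-D3(BJ)/def2-SVP in the gas phase.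

One question is left, the product side, and I keep the same order. I begin with a reaction energy that comes to -27.0 kcal/mol in electronic energy between the separate, relaxed molecules of the two sides at B3LYP-D3(BJ)/def2-SVP in the gas phase. Beside it I put a reaction energy that comes to -20.6 kcal/mol in electronic energy between the separate, relaxed molecules of the two sides at B3LYP/def2-SVP//B3LYP-D3(BJ)/def2-SVP in the gas phase. The next entry is a reaction energy that comes to -31.5 kcal/mol in electronic energy between the separate, relaxed molecules of the two sides at PBE0-D3(BJ)/def2-SVP//B3LYP-D3(BJ)/def2-SVP in the gas phase. Then comes a reaction energy that comes to -27.0 kcal/mol in electronic energy between the separate, relaxed molecules of the two sides at M06-2X/6-31G(d)//B3LYP-D3(BJ)/def2-SVP in the gas phase. I close the list with a reaction energy that comes to -33.7 kcal/mol in electronic energy between the separate, relaxed molecules of the two sides at ωB97X-D/def2-TZVP//B3LYP-D3(BJ)/def2-SVP in the gas phase.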